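Let us put on the board what the forecaster could see, and what not. It had the two drawn structures, the list of bonds that change, the level and the medium. It had no energy, no length and no bond order from the calculation. The whole step is `CC(=O)[N-:3][N+:4](C)=[CH2:9].C[C:2](C=O)=[CH2:6]>>CC(=O)[N:3]1[N:4](C)[CH2:9][C@@:2](C)(C=O)[CH2:6]1`. To fix the names, partner A is `[CH2:9]=[N+:4](C)[N-:3]C(C)=O`, which bears N3, N4 and C9, and partner B is `[CH2:6]=[C:2](C)C=O`, which bears C2 and C6. In partner A, N3 carries the formal negative charge and the acetyl group, N4 carries the formal positive charge and a methyl group, and C9 is the methylene end. In partner B, C6 is the terminal methylene, and C2 bears a methyl group and the formyl group. C9-C2 forms and N3-C6 forms, and the product `CC(=O)N1C[C@](C)(C=O)CN1C` holds a five-membered ring.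

Now the reasoning from the structures alone. The forecaster reasoned that N3 would be the nucleophilic end of its partner and that the formyl group would make C6 the electrophilic end of the alkene. It expected the nitrogen-carbon contact to be the tighter one at the saddle point. The forecaster argued that C2 would become a quaternary centre, and it expected the methyl group there to keep C9 at a greater distance. On the energy, the forecaster thought that a charge-separated three-atom unit meeting an enal should not be demanding, and it expected that neither molecule would have to bend much. From the mismatch in the two contacts the forecaster inferred a shorter nitrogen-carbon and a longer carbon-carbon separation. The forecaster judged that the saddle point would be neither early nor late, and it guessed central.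

We turn to the calculation and take the geometry before anything else. At the carbon-carbon contact the optimised saddle point, which is endo with the formyl group s-cis to the reacting alkene, has a C9-C2 distance of 2.51 Å at the transition state. The forecast of 2.45 Å for C9-C2 came out 0.06 Å too short, which counts as a hit. For scale we write next to it a C9-C2 distance of 1.56 Å at the product end of the path. At the other contact we find an N3-C6 distance of 2.06 Å at the transition state. On that length, the forecast of 2.05 Å for N3-C6 came out 0.01 Å too short, which counts as a hit. In the closed ring this contact ends as an N3-C6 distance of 1.47 Å at the product end of the path.

Next we ask how high the saddle point stands. A word on conventions before we write any energy: the level is ωB97M-V/def2-TZVP//B3LYP-D3(BJ)/def2-SVP in the gas phase and the energies are given in electronic energy, unless something else is named; a barrier is counted from the complex of the two partners. From the separated molecules the climb comes out as a 1.6 kcal/mol barrier in electronic energy above the separated molecules at B3LYP-D3(BJ)/def2-SVP in the gas phase. We can take that number apart. Bending the molecules into their saddle-point shapes has its price, and the electronic distortion energy of partner A at B3LYP-D3(BJ)/def2-SVP in the gas phase, 9.8 kcal/mol, and that of partner B, 10.3 kcal/mol, are about the same. Against this stands an electronic interaction energy of -18.4 kcal/mol between the two distorted partners at the transition state at B3LYP-D3(BJ)/def2-SVP in the gas phase. From the complex, the calculation gives a 6.0 kcal/mol barrier in electronic energy above the complex of the two partners at ωB97M-V/def2-TZVP//B3LYP-D3(BJ)/def2-SVP in the gas phase. The blind forecast of 13.0 kcal/mol for the barrier in electronic energy above the complex of the two partners at ωB97M-V/def2-TZVP//B3LYP-D3(BJ)/def2-SVP in the gas phase came out 7.0 kcal/mol too high. At the far end of the path we note a -41.8 kcal/mol reaction energy in electronic energy between the minima at the two ends of the path at ωB97M-V/def2-TZVP//B3LYP-D3(BJ)/def2-SVP in the gas phase.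

What remains is where along the path the saddle point lies, and for that we need bond orders. Here too a convention comes in: bond orders are Wiberg bond orders in the IAO basis and charges are IAO charges, at B3LYP-D3(BJ)/def2-SVP. For the carbon-carbon contact, C9-C2 has covered 19% of the way to its product bond order at the transition state. For the nitrogen-carbon contact, N3-C6 has covered 37% of the way to its product bond order. Over both, the two forming bonds have made 28% of their change in bond order on average. For the other two bonds that change we write a C9-N4 bond order of 1.50 and a C2-C6 bond order of 1.45. As for the course of the path, along the path the bonds change in one stage. Electron density moves between the molecules as well: partner A has given up 0.17 e of charge at the transition state. That leaves the position of the saddle point, and the blind forecast that the transition state would be central does not hold: this is an early transition state.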